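`C[C:6]#[N+:3][C-:5](c1ccco1)[CH:1]=[C:4](C)[CH3:9]>>C/[CH:6]=[N:3]/[C:5](c1ccco1)=[CH:1]\[C:4](C)=[CH2:9]`

`C[C:6]#[N+:3][C-:5](C#N)[CH:1]=[C:4](C)[CH3:9]>>C/[CH:6]=[N:3]/[C:5](C#N)=[CH:1]\[C:4](C)=[CH2:9]`

Read from left to right, both reactions drawn here are of one class: each is a [1,6] shift of hydrogen from a methyl group, cis to the dipole on the far carbon of the vinyl group, to the nitrile carbon of a C-vinyl nitrile ylide, giving a 2-azatriene.

In both the 2-furyl member and the cyano member, the same six-atom chain carries the change: C9, C4, C1, C5, N3 and C6, in that order. Each reactant is a nitrile ylide with a formal positive charge on N3 and a formal negative charge on C5. C6 bears a methyl group, and C4 bears two methyl groups, one of which is C9 with its hydrogen H9. In each reaction the bond H9-C9 breaks and the bond H9-C6 forms. Along the chain, C9-C4 rises to a double bond, C4-C1 drops to a single bond, C1-C5 rises to a double bond and N3-C6 drops from a triple to a double bond. The one group that is changed stands on C5: the 2-furyl group in the 2-furyl member, the cyano group in the cyano member. C5 neither gains nor loses a neighbouring atom; it lies two bonds from C6 and three bonds from C9. Each product is a neutral azatriene. In it C9 is a methylene end on C4, which keeps its other methyl group, C5 bears the changed group and N3, and C6 bears the former H9 and its methyl group.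

The two barriers have the same kind of zero: the reactant at its lowest located minimum; the numbers compared are barriers at B3LYP-D3(BJ)/def2-SVP in the gas phase; both kinds of energy are computed on one set of geometries, optimised at B3LYP-D3(BJ)/def2-SVP, with the harmonic frequencies from there; which barrier is the lower is said only for gaps over 1.0 kcal/mol; a free energy here means 298.15 K and an ideal gas at 1 atm for every molecule.

In electronic energy one finds a barrier of 11.2 kcal/mol for the 2-furyl member and of 12.4 kcal/mol for the cyano member: the 2-furyl member has the lower barrier, by 1.2 kcal/mol.

The 2-furyl member comes to a barrier of 10.1 kcal/mol in free energy, the cyano member to one of 11.8 kcal/mol; the gap is 1.7 kcal/mol, and the lower barrier is the 2-furyl member's.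

The change from electronic energy to free energy moves the 2-furyl member's barrier by -1.1 kcal/mol and the cyano member's by -0.6 kcal/mol; with its sign, as the cyano member's barrier less the 2-furyl member's, the gap reads +1.2 kcal/mol and then +1.7 kcal/mol: a move of 0.5 kcal/mol.

Among 123 counted pairs that 113 reactions of the class form, a single barrier moves by a median of 0.7 kcal/mol, the gap of a pair by a median of 0.3 kcal/mol, signs left aside; eight of ten gaps stay within 0.8 kcal/mol; of the 40 pairs whose gap is called in electronic energy, the order in free energy is the same in 30, the reverse in none and too close to call in 10; this pair is one of those counted.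

For a further pair of this class, the estimate of the gap in free energy is the gap in electronic energy, to within 0.8 kcal/mol in eight cases of ten; against a gap's 0.3 kcal/mol, a barrier's own median move is 0.7 kcal/mol: twice as much or more; the 0.8 kcal/mol comes from the spread of the gaps' moves and says nothing of the error of the harmonic treatment.

This pair's gap moves by 0.5 kcal/mol, within the allowance of 0.8 kcal/mol; the 2-furyl member has the lower barrier in electronic energy and in free energy alike: the order holds.

How often such an estimate holds was counted on some computed cases of the class; for further cases it may hold less often.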